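Question: for the opening of the trioxolane ring in `COB(OC)[C@@H:4]1[CH2:9][O:7][O:3][O:6]1`, how does the computed barrier differ among the levels applied to one set of optimised geometries?

Answer. Two bonds have to break, C4-C9 and O3-O7, and none has to form. The labelled reaction is `COB(OC)[C@H:4]1[O:6][O:3][O:7][CH2:9]1>>[O:7]=[CH2:9].COB(OC)/[CH:4]=[O+:6]\[O-:3]`. In the reactant the ring has five members: C4, O6, O3, O7 and C9. C4 carries the boron atom with its two methoxy groups, and C9 is a methylene carbon. When C4-C9 breaks and O3-O7 breaks, the ring comes apart into two molecules. One holds O7 and C9, and O7-C9 rises to a double bond, which gives `C=O`. The other keeps C4, O6 and O3 in a chain, still attached to boron; C4-O6 rises to a double bond, O6 is drawn with a positive formal charge and O3 with a negative one, as in `COB(/C=[O+]\[O-])OC`.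

The saddle point of this step and the minima on both sides were optimised at B3LYP-D3(BJ)/def2-SVP in the gas phase. Every other level enters as a single point on those geometries. Three things are open. What does the dispersion term contribute to the barrier? What does a change of basis set do to it, and what does a change of functional do? How high is the barrier at each level?

An energy needs its convention, which is this: barriers are counted from the reactant at its lowest located minimum; unless something else is named they are given in electronic energy, in the gas phase, at B3LYP-D3(BJ)/def2-SVP.

The dispersion term comes first, as the part that can be taken out of the geometry's own level: at B3LYP-D3(BJ)/def2-SVP, in electronic energy, the D3(BJ) dispersion term lowers the barrier, counted from the reactant at its lowest located minimum, by 1.1 kcal/mol.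

Next, the functional and the dispersion term are kept and the basis set is exchanged: in electronic energy in the gas phase, the change from B3LYP-D3(BJ)/def2-SVP to B3LYP-D3(BJ)/def2-TZVP//B3LYP-D3(BJ)/def2-SVP raises the barrier, counted from the reactant at its lowest located minimum, by 1.7 kcal/mol.

Then the basis set of the geometries is kept and the functional is exchanged: in electronic energy in the gas phase, the change from B3LYP-D3(BJ)/def2-SVP to PBE0-D3(BJ)/def2-SVP//B3LYP-D3(BJ)/def2-SVP raises the barrier, counted from the reactant at its lowest located minimum, by 4.3 kcal/mol.

With the shifts told, the barriers themselves can be set side by side in the same order of levels: on the geometries optimised at B3LYP-D3(BJ)/def2-SVP, the saddle point's and those of the minima on both sides, the barrier in electronic energy above the reactant at its lowest located minimum in the gas phase comes to 16.0 kcal/mol at B3LYP-D3(BJ)/def2-SVP, 17.2 kcal/mol at B3LYP/def2-SVP, 17.8 kcal/mol at B3LYP-D3(BJ)/def2-TZVP and 20.3 kcal/mol at PBE0-D3(BJ)/def2-SVP.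

What remains is the balance between the ring and its two fragments, asked at the same four levels. For the geometry's own level the calculation finds a reaction energy in electronic energy between the separate, relaxed molecules of the two sides at B3LYP-D3(BJ)/def2-SVP in the gas phase that comes to 2.4 kcal/mol. With the dispersion term taken out, the result is a reaction energy in electronic energy between the separate, relaxed molecules of the two sides at B3LYP/def2-SVP//B3LYP-D3(BJ)/def2-SVP in the gas phase that comes to -0.7 kcal/mol. The exchange of basis set leads to a reaction energy in electronic energy between the separate, relaxed molecules of the two sides at B3LYP-D3(BJ)/def2-TZVP//B3LYP-D3(BJ)/def2-SVP in the gas phase that comes to -0.9 kcal/mol. The exchange of functional leads to a reaction energy in electronic energy between the separate, relaxed molecules of the two sides at PBE0-D3(BJ)/def2-SVP//B3LYP-D3(BJ)/def2-SVP in the gas phase that comes to 9.3 kcal/mol. Outside that comparison, ωB97M-V/def2-TZVP, which benchmarks usually find more accurate, gives this step a reaction energy of +6.6 kcal/mol on the same geometries. In electronic energy the step is therefore uphill, not downhill.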